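`O=[C:2]=[C:1](F)F.Cl[C:4]#[CH:8]`

Two fluorine atoms sit on C1 of the ketene `O=[C:2]=[C:1](F)F`, and C1 is double-bonded to C2, which is double-bonded to oxygen; a chlorine atom sits on C4 of the alkyne `Cl[C:4]#[CH:8]`, and a hydrogen atom sits on C8, the other end of its triple bond. The reaction as drawn is `O=[C:2]=[C:1](F)F.Cl[C:4]#[CH:8]>>O=[C:2]1[C:1](F)(F)[CH:8]=[C:4]1Cl`. As drawn, from left to right, this step is a [2+2] cycloaddition of a ketene with an alkyne to a cyclobutenone. Two bonds form: C1-C8 joins the fluorine-bearing carbon of the ketene to the hydrogen-bearing carbon of the alkyne, and C2-C4 joins the central ketene carbon to the chlorine-bearing carbon. C1-C2 drops to a single bond, and C4-C8 drops to a double bond. The product `O=[C:2]1[C:4](Cl)=[CH:8][C:1]1(F)F` has a new four-membered carbon ring: C1 is now a saturated ring carbon with two fluorine atoms, C2 a ring carbonyl carbon, and C4 and C8 are alkene carbons bearing chlorine and hydrogen. The two barriers told here count from the separated molecules; in this class two molecules meet at the saddle point; all at B3LYP-D3(BJ)/def2-SVP, geometries and harmonic frequencies too, as ideal gases at 298.15 K and 1 atm each. A Gibbs free energy of activation adds to the electronic barrier the changes in zero-point energy, thermal enthalpy and, times minus the temperature, entropy. The electronic barrier of this step, 7.9 kcal/mol, becomes 18.3 kcal/mol in free energy: the correction amounts to +10.4 kcal/mol. +10.8 kcal/mol is the entropy term by itself: where two molecules moved and turned freely, one unit does so at the saddle point, and the rest has become vibration. Four in five of 73 counted steps of the class show a correction from +10.2 kcal/mol to +13.5 kcal/mol, median +12.0 kcal/mol; this step's correction lies inside that range. With only the electronic barrier of a further step in hand: add 12.0 kcal/mol, keep 1.8 kcal/mol as margin; at least four of five counted steps lay inside. This step's own sum, 19.9 kcal/mol, misses the computed 18.3 kcal/mol by 1.6 kcal/mol: inside the margin.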